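`N#C[C:4]#[N+:3][O-:1].CC1(C)CC(C)(C)[C:2]1=[S:6]`

When a single group on C4 is exchanged and everything else stays as drawn, which other quantity goes along with the barrier? The cyano member supplies the drawing: `N#C[C:4]#[N+:3][O-:1].CC1(C)CC(C)(C)[C:2]1=[S:6]>>CC1(C)CC(C)(C)[C:2]12[O:1][N:3]=[C:4](C#N)[S:6]2`. Its two reactants are the nitrile oxide `N#C[C:4]#[N+:3][O-:1]` and the thioketone `CC1(C)CC(C)(C)[C:2]1=[S:6]`. The thioketone is common to all four members. It is a four-membered carbon ring made up of C2, one methylene carbon and two ring carbons that each carry two methyl groups, and these two ring carbons flank C2, which is double-bonded to S6. The nitrile oxide is a chain of three atoms, C4, N3 and O1, with a triple bond drawn between C4 and N3 and a single bond between N3 and O1.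

In every member two bonds form, C4-S6 and O1-C2, and the reacting atoms C4, N3, O1, C2 and S6 make up a ring of five atoms at the transition state. S6-C2, a double bond in the reactant, drops to a single bond in the product. C4-N3 is drawn triple on the one side and double on the other. No atom is expelled: everything in the two reactants stays in the product, here `CC1(C)CC(C)(C)[C:2]12[O:1][N:3]=[C:4](C#N)[S:6]2`. In that drawing the new ring runs from C2 through O1, N3, C4 and S6 back to C2, and C2 also belongs to the four-membered carbon ring, where the two rings share this one atom. C2 now bears both O1 and S6, and C4 is a ring carbon with a double bond to N3 and a single bond to S6.

What differs sits on one atom. C4 takes up sulfur and bears the varied group, while the other four atoms of the forming ring carry the same substituents in all members. The group thus stands directly on a reacting atom, at the end of the three-atom chain that meets S6; the opposite end of the chain, O1, meets C2, and the way from C4 to O1 runs through N3. The size of the ring gives no grouping, with five atoms in each member, and the atoms that meet are also the same throughout. The grouping comes from the atom bonded to C4. In the chloro member, `[O-:1][N+:3]#[C:4]Cl`, and the bromo member, `[O-:1][N+:3]#[C:4]Br`, that atom is a halogen, and the products, `CC1(C)CC(C)(C)[C:2]12[O:1][N:3]=[C:4](Cl)[S:6]2` and `CC1(C)CC(C)(C)[C:2]12[O:1][N:3]=[C:4](Br)[S:6]2`, keep it on C4. In the cyano member it is a carbon with its own triple bond to nitrogen. In the hydrogen member, `[CH:4]#[N+:3][O-:1]`, C4 carries a hydrogen atom, and its product is `CC1(C)CC(C)(C)C12ON=CS2`.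

How high is the barrier for each group, and which quantity belongs beside it: the reaction energy, a distance at the transition state, or the way the bonds change? Energies enter here, and energies are given in electronic energy at ωB97M-V/def2-TZVP//B3LYP-D3(BJ)/def2-SVP in the gas phase and a barrier is counted from the separated molecules, unless something else is named. The calculation places the members as follows, in rising order of the barrier in electronic energy above the separated molecules at ωB97M-V/def2-TZVP//B3LYP-D3(BJ)/def2-SVP in the gas phase: the chloro member, 5.5 kcal/mol; the bromo member, 6.6 kcal/mol; the hydrogen member, 9.6 kcal/mol, and the cyano member, 9.8 kcal/mol, about the same. Across the series the values span a range of 4.3 kcal/mol between the lowest and the highest value of the barrier in electronic energy above the separated molecules at ωB97M-V/def2-TZVP//B3LYP-D3(BJ)/def2-SVP in the gas phase in the series.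

The reaction energy comes next, with each drawn product set against its own two reactants. In rising order of the reaction energy in electronic energy between the separate, relaxed molecules of the two sides at ωB97M-V/def2-TZVP//B3LYP-D3(BJ)/def2-SVP in the gas phase: the chloro member, -55.0 kcal/mol; the bromo member, -52.3 kcal/mol; the cyano member, -46.4 kcal/mol; the hydrogen member, -45.1 kcal/mol. Does the reaction energy go along with the barrier here?

Among the four members, in every pair that differs in both, the lower barrier in electronic energy above the separated molecules at ωB97M-V/def2-TZVP//B3LYP-D3(BJ)/def2-SVP in the gas phase goes with the lower reaction energy between the separate, relaxed molecules of the two sides.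

Now the distance between the atoms of the new sulfur bond at the transition state. The optimised structures have C4-S6 measuring 2.40 Å at the transition state of the chloro member and C4-S6 measuring 2.39 Å at the transition state of the bromo member. Beside these stand C4-S6 measuring 2.34 Å at the transition state of the hydrogen member and C4-S6 measuring 2.31 Å at the transition state of the cyano member. Does this distance go along with the barrier?

Among the four members, in every pair that differs in both, the lower barrier in electronic energy above the separated molecules at ωB97M-V/def2-TZVP//B3LYP-D3(BJ)/def2-SVP in the gas phase goes with the longer C4-S6 distance at the transition state; in one further pair the barrier differs though that distance does not.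

The other new bond is O1-C2. In rising order of the length of O1-C2 at the transition state: the hydrogen member, 2.54 Å; the bromo member, 2.59 Å; the chloro member, 2.65 Å; the cyano member, 2.69 Å. Does this distance go along with the barrier as well?

Among the four members, in three of the five pairs that differ in both, the lower barrier in electronic energy above the separated molecules at ωB97M-V/def2-TZVP//B3LYP-D3(BJ)/def2-SVP in the gas phase goes with the longer O1-C2 distance at the transition state, in the other two with the shorter: the two do not go one way together.

Bond orders come next: the bond orders are of Wiberg's kind, in the IAO basis, at B3LYP-D3(BJ)/def2-SVP. How far has the reaction come at the saddle point? The transition state is early in all four members. For the two halogen members, the two forming bonds have made 22% of their change in bond order on average at the transition state of the chloro member, and the two forming bonds have made 23% of their change in bond order on average at the transition state of the bromo member. For the remaining two, the two forming bonds have made 25% of their change in bond order on average at the transition state of the hydrogen member, and the two forming bonds have made 24% of their change in bond order on average at the transition state of the cyano member. How evenly do the two new bonds share that change? In rising order of the synchronicity at the transition state: the cyano member, 0.65; the chloro member, 0.78, and the bromo member, 0.79, and the hydrogen member, 0.80, about the same. In the cyano member the two new bonds can be set against each other directly. At the transition state of the cyano member, O1-C2 is less advanced than C4-S6.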